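`CC(=O)O/[CH:2]=[CH:9]/[CH:1]=[CH:5]/C.O=C[CH:6]=[CH2:3]`

What can be read off the drawings? The diene `C/[CH:5]=[CH:1]/[CH:9]=[CH:2]/OC(C)=O` bears an acetate oxygen on C2 and a methyl group on C5. Its alkene partner has a bare methylene end at C3, and C6 carries a carbonyl group. In `[CH2:3]=[CH:6]C=O` that carbonyl carries a hydrogen, which gives the formyl member. In `[CH2:3]=[CH:6]C(=O)C(F)(F)F` it carries a trifluoromethyl group, which gives the trifluoroacetyl member. Two bonds form, C5-C3 and C2-C6, and the varied group sits directly on C6, an atom that gains one of them.

What should such a change do? The forecaster reasoned that the oxygen and the methyl group would make the diene electron-rich. It reasoned that the trifluoromethyl group would pull electron density through the carbonyl and out of the alkene. That should lower the alkene's empty orbital and improve its match with the diene. The forecaster judged that this electronic gain would outweigh the cost of the group's size. It concluded that the trifluoroacetyl member would have the clearly lower barrier, and it guessed a figure for the gap.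

Unless something else is named, an energy here is an electronic energy at ωB97M-V/def2-TZVP on geometries from B3LYP-D3(BJ)/def2-SVP in the gas phase, and a barrier is counted from the separated molecules. On the order of the two barriers in the calculation, the blind forecast that the trifluoroacetyl member would have the lower barrier holds: the barrier in electronic energy above the separated molecules at ωB97M-V/def2-TZVP//B3LYP-D3(BJ)/def2-SVP in the gas phase for the formyl member, 14.9 kcal/mol, is higher than that for the trifluoroacetyl member, 8.6 kcal/mol. The size of the difference comes next: the barrier in electronic energy above the separated molecules at ωB97M-V/def2-TZVP//B3LYP-D3(BJ)/def2-SVP in the gas phase of the trifluoroacetyl member lies 6.3 kcal/mol below that of the formyl member. The blind forecast of 3.5 kcal/mol for the gap by which the trifluoroacetyl member would lie below the other, both barriers taken in electronic energy above the separated molecules at ωB97M-V/def2-TZVP//B3LYP-D3(BJ)/def2-SVP in the gas phase, came out 2.8 kcal/mol too small.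

A look inside each transition state needs a measure of bonding: the bond orders are of Wiberg's kind, in the IAO basis, at B3LYP-D3(BJ)/def2-SVP. The group stands on C6. The bond to ask about is therefore C2-C6. How far has it come? C2-C6 has covered 21% of the way to its product bond order at the transition state of the formyl member, and C2-C6 has covered 16% of the way to its product bond order at the transition state of the trifluoroacetyl member.

What about the partner bond, C5-C3? At the transition state of the formyl member, C5-C3 is further along than C2-C6, and at the transition state of the trifluoroacetyl member, C5-C3 is further along than C2-C6. The two members are about the same in the mean share of their change in bond order that the two forming bonds have made and the share of its change in bond order that C5-C3 has made, all at the transition state. How evenly do the two forming bonds change? The synchronicity at the transition state of the formyl member, 0.63, is larger than that at the transition state of the trifluoroacetyl member, 0.50.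

Where on the path do these saddle points stand? The transition state is early in both members. And where does the step end? For the computed products, the reaction energy in electronic energy between the separate, relaxed molecules of the two sides at ωB97M-V/def2-TZVP//B3LYP-D3(BJ)/def2-SVP in the gas phase for the trifluoroacetyl member, -46.3 kcal/mol, is lower than that for the formyl member, -44.2 kcal/mol.

One question remains: how much do the barriers depend on the method? The barrier in electronic energy above the separated molecules at B3LYP-D3(BJ)/def2-SVP in the gas phase for the formyl member, 7.7 kcal/mol, is higher than that for the trifluoroacetyl member, 0.4 kcal/mol.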